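Look first at what is drawn: `N#CC/[N:6]=[CH:3]/[CH:9]=[CH:2]\[CH3:5]>>N#CC[NH:6]/[CH:3]=[CH:9]\[CH:2]=[CH2:5]`. The nitrogen N6 carries a cyanomethyl group and is double-bonded to C3. Next along the chain comes C9, double-bonded to C2, and C2 bears the methyl carbon C5, which holds H5. What has to change? H5-C5 breaks and H5-N6 forms. C3-N6 drops to a single bond, and C9-C3 rises to a double bond. C2-C9 drops to a single bond, and C5-C2 rises to a double bond.

The step drawn here, read from left to right, is a [1,5] sigmatropic shift of hydrogen from a methyl group, cis to the imine carbon and facing the lone pair of nitrogen, to the nitrogen of a 1-azadiene, giving a dienamine.

What would you expect from these structures? The forecaster reasoned that breaking a strong carbon-hydrogen bond on a methyl group would be costly. The nitrogen lone pair should help a little in accepting the hydrogen, but the forecaster expected the cyanomethyl group to make nitrogen a poorer acceptor. The forecaster guessed the barrier from these points. For the energy of the reaction, the forecaster reasoned that trading the carbon-nitrogen double bond for a carbon-carbon double bond should cost energy. It expected the substitution lost on the alkene to cost energy too, and it thought the cyanomethyl group would weaken the lone-pair donation in the product. The forecaster judged that the extended conjugation would pay back part of that cost, and it expected an uphill reaction.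

Now to the calculation. For what comes next, the level is ωB97M-V/def2-TZVP//B3LYP-D3(BJ)/def2-SVP in the gas phase, the energies are given in electronic energy and a barrier is counted from the reactant at its lowest located minimum, unless something else is named.

How high is the climb? The calculation finds a barrier that comes to 30.4 kcal/mol above the reactant at its lowest located minimum, in electronic energy at ωB97M-V/def2-TZVP//B3LYP-D3(BJ)/def2-SVP in the gas phase. The blind forecast of 36.0 kcal/mol for the barrier in electronic energy above the reactant at its lowest located minimum at ωB97M-V/def2-TZVP//B3LYP-D3(BJ)/def2-SVP in the gas phase turned out 5.6 kcal/mol too high.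

Now you can walk through the kinds of energy, one rung at a time. Zero-point energy comes first, and the step shows a barrier that comes to 27.7 kcal/mol above the reactant at its lowest located minimum, in electronic energy with zero-point energy at ωB97M-V/def2-TZVP//B3LYP-D3(BJ)/def2-SVP in the gas phase. On the next rung you meet a barrier that comes to 27.0 kcal/mol above the reactant at its lowest located minimum, in enthalpy at ωB97M-V/def2-TZVP//B3LYP-D3(BJ)/def2-SVP in the gas phase.

What is a free energy of activation? It is the height of the saddle point that enters the rate of the step.

The harmonic treatment gives a barrier that comes to 28.7 kcal/mol above the reactant at its lowest located minimum, in free energy (harmonic, 1 atm) at ωB97M-V/def2-TZVP//B3LYP-D3(BJ)/def2-SVP in the gas phase. And the low modes? Treated after Grimme, they leave you with a barrier that comes to 28.7 kcal/mol above the reactant at its lowest located minimum, in free energy (low modes after Grimme, 1 atm) at ωB97M-V/def2-TZVP//B3LYP-D3(BJ)/def2-SVP in the gas phase. The standard state is the last rung. The harmonic treatment now has a barrier that comes to 28.7 kcal/mol above the reactant at its lowest located minimum, in free energy (harmonic, 1 M) at ωB97M-V/def2-TZVP//B3LYP-D3(BJ)/def2-SVP in the gas phase. With the low modes after Grimme, you arrive at a barrier that comes to 28.7 kcal/mol above the reactant at its lowest located minimum, in free energy (low modes after Grimme, 1 M) at ωB97M-V/def2-TZVP//B3LYP-D3(BJ)/def2-SVP in the gas phase.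

From where do you count? The other starting point is the reactant end of the path itself. There you meet a barrier that comes to 30.4 kcal/mol above the minimum at the reactant end of the path, in electronic energy at ωB97M-V/def2-TZVP//B3LYP-D3(BJ)/def2-SVP in the gas phase.

Where does the step lead? The step has a reaction energy that comes to 3.5 kcal/mol between the reactant and the product, each at its lowest located minimum, in electronic energy at ωB97M-V/def2-TZVP//B3LYP-D3(BJ)/def2-SVP in the gas phase. The blind forecast of 6.0 kcal/mol for the reaction energy in electronic energy between the reactant and the product, each at its lowest located minimum at ωB97M-V/def2-TZVP//B3LYP-D3(BJ)/def2-SVP in the gas phase turned out 2.5 kcal/mol too high. The path shows a reaction energy that comes to 3.9 kcal/mol between the minima at the two ends of the path, in electronic energy at ωB97M-V/def2-TZVP//B3LYP-D3(BJ)/def2-SVP in the gas phase. The same path carries a reaction energy that comes to 3.2 kcal/mol between the minima at the two ends of the path, in electronic energy at B3LYP-D3(BJ)/def2-SVP in the gas phase.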